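`[CuH:3]<-1(<-[CH:1](=[CH2:4]1)COc1c(cccc1C(=O)c1cnccc1)Cl)<-[C]1N(c2c(C)cc(C)cc2C)C=CN1c1c(cc(C)cc1C)C`

The organic partner is a terminal alkene at the end of an allyl ether, and it sits side-on on Cu3 through C1 and C4. The ether oxygen leads to a chlorinated benzene ring, which also carries a ketone joined to an aromatic ring with one nitrogen. Here is the whole step: `[CuH:3]<-1(<-[CH:1](=[CH2:4]1)COc1c(cccc1C(=O)c1cnccc1)Cl)<-[C]1N(c2c(C)cc(C)cc2C)C=CN1c1c(cc(C)cc1C)C>>[Cu:3]([CH2:4][CH2:1]COc1c(Cl)cccc1C(=O)c1cccnc1)<-[C]1N(c2c(C)cc(cc2C)C)C=CN1c1c(C)cc(cc1C)C`. I read the metal first. At the start Cu3 bears a dimesityl imidazolylidene carbene. The carbene carbon sits in its ring between two nitrogens. H3 sits on Cu3 as a hydride. C4 is the terminal carbon of the alkene, and C1 is the inner one, carrying the ether chain. Next come the moving atoms. As the drawing has it, C1-H3 forms, and Cu3-H3 and Cu3-C1 break. C4 stays on Cu3, and C1 ends up in a saturated chain with the former H3 on it. As drawn, the step is an insertion of an alkene into a copper-hydrogen bond that leaves copper on the end carbon. The drawing leaves me some questions. Which carbon takes copper, and who decided that? The direction of addition was set by the drawing and not chosen by the calculation, and the direction with Cu3 on C1 is not told here. The source of geometries and energies is OrbMol v2, which is a neural network potential; it was trained to reproduce ωB97M-V/def2-TZVPD, and a small network, taught at that level on copper hydride insertions that leave copper on the inner carbon and on like steps at other metals, but on none that leave copper on the end carbon, corrected both geometries and energies. Can another group of this molecule react instead? No other reactive group of the molecule was tested. Which spin state do I carry along? The complex was treated as a singlet at all three points. I turn to the shape. Where is H3 held as the step climbs? Cu3-H3 is 1.57 Å at the start and 1.63 Å in the transition state. Has it reached C1 by the saddle point? C1-H3 is 1.58 Å in the transition state. Does Cu3 let go of C1 on the way up? At the start Cu3-C1 is 2.02 Å, at the saddle point 2.03 Å. And what happens inside the alkene? C1-C4 is 1.38 Å at the start and 1.44 Å in the transition state. Energies are left. How much does this step cost me? The measure is gas-phase electronic energy, from the first minimum. I read off a climb of 15.2 kcal/mol to the saddle point. The path started from a single initial conformer. How far down does it run? The step ends 22.4 kcal/mol below its start. I also write down a return barrier of 37.6 kcal/mol. Is the zero-point energy of the moving hydrogen inside these numbers? Electronic energies contain no zero-point energy, while a hydrogen moves in this step. And what of the shape at the end? No bond lengths are given for the end, as too few were checked.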